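Which groups sit on the reacting atoms? One partner is `N#CC[N:1]=[N+:9]=[N-:8]`: a chain of three nitrogens, N1, N9 and N8, with a cyanomethyl group on N1. N9, in the middle of the chain, bears a formal positive charge, and the end atom N8 bears a formal negative one. The other partner is `C[C:3]#[C:4]C#N`: a carbon-carbon triple bond, C3-C4, with a methyl group on C3 and a cyano group on C4. The cyano group on C4 is bonded directly to a reacting atom, while a methylene carbon stands between N1 and the cyano group of the cyanomethyl group.

What do the two partners become? The product as drawn is `C[c:3]1[n:1](CC#N)[n:9][n:8][c:4]1C#N`: a five-membered ring of C3, N1, N9, N8 and C4, with its three nitrogens in a row. Every atom of both partners stands in this product. The methyl group remains on C3, the cyano group on C4 and the cyanomethyl group on N1, so methyl and cyanomethyl stand on neighbouring ring atoms, and the cyano-bearing carbon C4 is bonded to N8.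

Which bonds have to change? Two new bonds form: N1-C3 joins the substituted nitrogen to the methyl-bearing carbon, and N8-C4 joins the end nitrogen to the cyano-bearing carbon. The ring keeps N1-N9, N9-N8 and C3-C4 as ring bonds. C3-C4 is a triple bond in its partner and a ring bond in the product.

What shape do the reacting atoms take on the way? At the transition state they form a ring of five atoms: N1, N9, N8, C4 and C3.

How high is the barrier to this ring closure?

Each number in a solvent rests on single points at the gas-phase geometries, in electronic energy at B3LYP-D3(BJ)/def2-SVP, and is set against the gas phase; the barrier is counted from the complex of the two partners; up to 0.5 kcal/mol counts as about the same. The calculation finds a barrier of 23.2 kcal/mol in the gas phase. For acetonitrile, the conductor-like model lowers the barrier by 4.2 kcal/mol; SMD lowers it by 4.4 kcal/mol. For toluene, the conductor-like model lowers the barrier by 2.0 kcal/mol; SMD lowers it by 2.2 kcal/mol. Of the two solvents in the conductor-like model, acetonitrile gives the lower barrier, by 2.2 kcal/mol.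

By charge is meant the IAO charge. The labelled atoms as drawn are the three nitrogens N1, N9 and N8 and the two carbons C3 and C4, and the bonds that change at them are N1-C3, N8-C4, N1-N9, N9-N8 and C3-C4. At the transition state the labelled atoms bear 0.28 e less charge, signs aside, than at the reactant end of the path. In every 100 steps computed alike whose labelled atoms bear over 0.10 e less charge, signs aside, at the transition state, acetonitrile in the conductor-like model lowers the barrier in 31, raises it in 31 and leaves it about the same in 38: this step belongs to the 31 with the lower barrier; in SMD acetonitrile lowers this step's barrier.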